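How high is the barrier of the step below, and how far apart do the two reacting carbons stand at its transition state? The step is drawn as `c1(S(=O)(=O)Nc2c(OC)cccc2)c(cc(N(C[CH:7]=[CH2:8])C(c2ncccc2)=O)[c:5]c1)OC>>c1(ccccc1OC)NS(c1c(OC)cc2[c:5]([CH2:8][CH:7]CN2C(c2ccccn2)=O)c1)(=O)=O`. Read left to right, the step is a six-membered ring closure by an aryl radical on an allyl group. In the reactant, the unpaired electron sits on C5, a ring carbon whose neighbour bears the amide nitrogen. That nitrogen carries two further groups: a carbonyl group joined to a pyridine ring, and the allyl group, whose double bond lies between C7 and the terminal methylene carbon C8. The aromatic ring that holds C5 also bears a methoxy group and a sulfonamide group, and the sulfonamide nitrogen bears a methoxyphenyl ring. Reading across the arrow, C8-C5 forms and C8-C7 drops to a single bond. No bond is drawn as broken. The product has its unpaired electron on C7, a member of the new ring, which also holds the amide nitrogen. Two questions about the transition state arise from this reading. What separates C8 from C5 there, and how much has the allyl double bond stretched?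

The calculation places a C8-C5 distance of 2.34 Å at the saddle, beside C8-C7 at 1.34 Å in the transition state. For comparison, the allyl double bond of the reactant shows C8-C7 measuring 1.32 Å at the path's start. The new ring of the product has C8-C5 at 1.51 Å at the end of the path, next to a C8-C7 distance of 1.49 Å at the product end.

What remains is the energy of the step. For what comes now, gas-phase free energy (1 atm, 298 K, low modes after Grimme) is meant, measured from the starting minimum. A neural network potential named OrbMol v2 provided the structures and energies. The ring closure faces a barrier that comes to 4.8 kcal/mol. For the step as a whole, the computation returns a -39.5 kcal/mol reaction energy from the first minimum to the last. The path began from a single initial conformer. The potential approximates ωB97M-V in def2-TZVPD.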